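Across `CCO[C:6]1=[C:3](C(=O)OC)[C@H:1]2O[C@@H:2]1[CH:5]=[CH:9]2>>CCO[C:6]#[C:3]C(=O)OC.o1[cH:1][cH:9][cH:5][cH:2]1`, the bonds that have to break are C1-C3 and C2-C6, and no bond forms between atoms that stand apart in the reactant. As drawn, from left to right, this step is a retro-Diels-Alder loss of an alkyne from a 7-oxanorbornadiene to a furan.

The reactant is a bicyclic ether: two bridgehead carbons are joined by a single oxygen atom and by two two-carbon bridges, each of which holds a carbon-carbon double bond. The bridgeheads are C1 and C2, and each carries one hydrogen. One carbon bridge is made up of C5 and C9: C5 stands on C2, C9 stands on C1, and each bears one hydrogen. The other carbon bridge is made up of C3 and C6, and it holds both substituents of the molecule. C3 stands on C1 and bears a methyl ester group through its carbonyl carbon. C6 stands on C2 and bears an ethoxy group through the oxygen of that group. The double bond of this bridge thus has the ester at one end and an ether oxygen at the other.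

With C1-C3 and C2-C6 broken, the bridge of C3 and C6 leaves as a molecule of its own, and the double bond C6-C3 becomes a triple bond, with the ester on C3 and the ethoxy group on C6. C1 and C2 remain joined through the oxygen atom. C1-C9 rises to a double bond, C5-C2 rises to a double bond, and C9-C5 drops to a single bond. The new ring is five-membered, of four carbons and one oxygen, and each of its carbons bears one hydrogen.

Barriers from the reactant at its lowest located minimum, in electronic energy, in the gas phase, on geometries optimised at B3LYP-D3(BJ)/def2-SVP. Between B3LYP-D3(BJ)/def2-SVP and ωB97M-V/def2-TZVP this step's barrier moves by +6.0 kcal/mol: from 41.7 kcal/mol to 47.7 kcal/mol. Eight of ten of the 153 steps of its class computed alike show a move between +3.9 kcal/mol and +7.1 kcal/mol, with a median of +5.4 kcal/mol: this step lies inside that span. Add the class's median to a barrier at B3LYP-D3(BJ)/def2-SVP: in eight of ten or more of these steps the sum lay within 1.7 kcal/mol of the barrier at ωB97M-V/def2-TZVP; on a next step of the class allow for as much. For this step the sum is 47.1 kcal/mol and the barrier at ωB97M-V/def2-TZVP 47.7 kcal/mol: 0.6 kcal/mol apart, within the allowance.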